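Step to keep on file: `CCO[C:5]1=[C:8](Cl)[C:1](=[O:9])[C:4](=[O:3])[O:7]1>>CCO[C:5]([C:8](Cl)=[C:1]=[O:9])=[O:7].[C-:4]#[O+:3]`. The step drawn here, read from left to right, is a loss of carbon monoxide from a furan-2,3-dione to an alpha-oxoketene.

Bonds to break, by label: O7-C4 and C4-C1. No bond forms between atoms that are apart in the reactant as drawn; the other changes are changes of order between atoms that stay bonded. The reactant, `CCO[C:5]1=[C:8](Cl)[C:1](=[O:9])[C:4](=[O:3])[O:7]1`, has one ring of five atoms, running O7, C4, C1, C8, C5 and back to O7. C4 and C1 are neighbours in the ring, and each is a carbonyl carbon: C4 carries O3 and C1 carries O9. So the ring holds two adjacent carbonyl groups. C4 is also bonded to the ring oxygen O7. C8 and C5 are joined by the one carbon-carbon double bond of the ring. C8 bears the chlorine. C5 bears the ethoxy group and the ring oxygen O7. No ring atom bears hydrogen.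

With O7-C4 and C4-C1 broken, C4 is bonded to nothing but O3. C4-O3 rises to a triple bond, and that pair is carbon monoxide, drawn with a formal minus on C4 and a formal plus on O3. The ring is open, and what remains is a chain. O7-C5 rises to a double bond, C8-C5 drops to a single bond, and C1-C8 rises to a double bond. So C5 is now the carbon of an ethyl ester group, with O7 as its carbonyl oxygen. C8 keeps the chlorine, and C1 has two neighbours, C8 and O9, each by a double bond.

Geometries from B3LYP-D3(BJ)/def2-SVP; on them electronic energies in the gas phase, barriers from the reactant at its lowest located minimum. -0.7 kcal/mol: by so much this step's barrier moves from B3LYP-D3(BJ)/def2-SVP, 20.8 kcal/mol, to ωB97M-V/def2-TZVP, 20.1 kcal/mol. Over 219 steps of the class, computed alike, that change has a median of -0.5 kcal/mol; its middle eight tenths run from -2.4 kcal/mol to +0.3 kcal/mol: this step lies inside that span. A small median move, -0.5 kcal/mol: on a next step of this class computed alike allow for 1.9 kcal/mol around the barrier at B3LYP-D3(BJ)/def2-SVP with the median added: so near the sum came to the barrier at ωB97M-V/def2-TZVP in eight of ten or more of these steps. For this step too the sum came within the allowance: 20.3 kcal/mol, 0.2 kcal/mol from its barrier at ωB97M-V/def2-TZVP.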